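Which way round do these two molecules join, and how high is the barrier each way?

Start with what is drawn, before any energy comes in. In `C[N-:4][N+:7]#[C:2]C(F)(F)F`, N4 carries a methyl group, C2 carries the trifluoromethyl group and N7 stands between them. In `C/[CH:8]=[CH:5]\[N+](=O)[O-]`, C5 carries the nitro group and C8 carries a methyl group, with a double bond joining the two carbons. So each molecule offers two reacting ends, and those ends can pair up in two ways. Either pairing closes a ring of five atoms as drawn.

Here is the fork. The path called nitro-bearing carbon at carbon is drawn `C[N-:4][N+:7]#[C:2]C(F)(F)F.C/[CH:8]=[CH:5]\[N+](=O)[O-]>>C[N:4]1[N:7]=[C:2](C(F)(F)F)[C@@H:5]([N+](=O)[O-])[C@H:8]1C`. On it, C2-C5 forms and N4-C8 forms. The path called nitro-bearing carbon at nitrogen is drawn `C[N-:4][N+:7]#[C:2]C(F)(F)F.C/[CH:8]=[CH:5]\[N+](=O)[O-]>>C[N:4]1[N:7]=[C:2](C(F)(F)F)[C@@H:8](C)[C@H:5]1[N+](=O)[O-]`. On it, C2-C8 forms and N4-C5 forms. The names tell you what to look for in the ring: the neighbour of the carbon that holds the nitro group. On both paths the double bond between C5 and C8 drops to a single bond, and the triple bond between C2 and N7 drops to a double bond.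

What would one expect from the structures alone? The forecaster reasoned that the nitro group would pull density from the double bond and make C8 the electrophilic site. It reasoned that C2 would be the nucleophilic end of the other molecule. The forecaster thought that N4 would be the end better able to accept the charge pattern at C5. The matched pairing would then join C2 with C8 and N4 with C5. The forecaster reasoned that joining C2 to C5 would be the wrong polarity and would force the nitro group toward the trifluoromethyl group. The forecaster expected that the path with the nitro-bearing carbon at nitrogen would have the lower barrier, and that the margin would be moderate.

Energies are given in electronic energy at ωB97M-V/def2-TZVP//B3LYP-D3(BJ)/def2-SVP in the gas phase and a barrier is counted from the separated molecules, unless something else is named. On the order of the two barriers, the blind forecast that the nitro-bearing carbon at nitrogen path would have the lower barrier holds: the barrier in electronic energy above the separated molecules at ωB97M-V/def2-TZVP//B3LYP-D3(BJ)/def2-SVP in the gas phase on the nitro-bearing carbon at carbon path, 6.6 kcal/mol, is higher than that on the nitro-bearing carbon at nitrogen path, 4.0 kcal/mol. The blind forecast of 2.5 kcal/mol for the gap by which the nitro-bearing carbon at nitrogen path would lie below the other, both barriers taken in electronic energy above the separated molecules at ωB97M-V/def2-TZVP//B3LYP-D3(BJ)/def2-SVP in the gas phase, came out 0.1 kcal/mol too small, which counts as a hit.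

Put side by side, the barrier in electronic energy above the separated molecules at ωB97M-V/def2-TZVP//B3LYP-D3(BJ)/def2-SVP in the gas phase of the nitro-bearing carbon at carbon path lies 2.6 kcal/mol above that of the nitro-bearing carbon at nitrogen path. The nitro-bearing carbon at nitrogen path is favoured over the nitro-bearing carbon at carbon path, of the paths computed.

Now look inside the two transition states. The bond orders are of Wiberg's kind, in the IAO basis and the charges are IAO charges, at B3LYP-D3(BJ)/def2-SVP. The transition state is early in both paths. The two paths are about the same in the mean share of their change in bond order that the two forming bonds have made and the charge on C2, all at the transition state.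

So spend your attention on what differs. How evenly do the two new bonds form on each path? The synchronicity at the transition state of the nitro-bearing carbon at nitrogen path, 0.76, is smaller than that at the transition state of the nitro-bearing carbon at carbon path, 0.95. At the transition state of the nitro-bearing carbon at carbon path, N4-C8 and C2-C5 are about equally far along.

And the charges on the atoms that are bonding? The charge on N4 at the transition state of the nitro-bearing carbon at carbon path, -0.17 e, is more negative than that at the transition state of the nitro-bearing carbon at nitrogen path, -0.14 e. For the carbon with the nitro group, the calculation has a charge of -0.14 e on C5 at the transition state of the nitro-bearing carbon at carbon path, beside a charge of -0.13 e on C5 at the transition state of the nitro-bearing carbon at nitrogen path. For the carbon with the methyl group, it has a charge of -0.08 e on C8 at the transition state of the nitro-bearing carbon at carbon path, beside a charge of -0.09 e on C8 at the transition state of the nitro-bearing carbon at nitrogen path.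

Looking on to the two finished rings, the reaction energy in electronic energy between the separate, relaxed molecules of the two sides at ωB97M-V/def2-TZVP//B3LYP-D3(BJ)/def2-SVP in the gas phase on the nitro-bearing carbon at nitrogen path, -76.3 kcal/mol, is lower than that on the nitro-bearing carbon at carbon path, -73.5 kcal/mol.

One further pair of barriers remains to be read: the barrier in electronic energy above the separated molecules at B3LYP-D3(BJ)/def2-SVP in the gas phase on the nitro-bearing carbon at nitrogen path, -1.9 kcal/mol, is lower than that on the nitro-bearing carbon at carbon path, 1.4 kcal/mol.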